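`O=[S:4]1(=O)[CH2:5][CH:2]=[CH:7][C@@H:3]1c1cccc(F)c1>>O=[S:4]=O.Fc1cccc(/[CH:3]=[CH:7]\[CH:2]=[CH2:5])c1`

`O=[S:4]1(=O)[CH2:5][CH:2]=[CH:7][C@@H:3]1C1CC1>>O=[S:4]=O.C1CC1/[CH:3]=[CH:7]\[CH:2]=[CH2:5]`

Taken from left to right as drawn, each of the two reactions is a cheletropic loss of sulfur dioxide from a 3-sulfolene to a diene.

One group differs between the two drawings: the 3-fluorophenyl member has a 3-fluorophenyl ring where the cyclopropyl member has a cyclopropyl ring. On the left-hand side of each reaction stands one molecule, a five-membered ring of four carbons and one sulfur, with two oxygens on the sulfur. The ring runs S4, C5, C2, C7, C3 and back to S4, and its one double bond lies between C2 and C7. On the right-hand side of each reaction stand two molecules: sulfur dioxide, which is S4 with its two oxygens, and an open-chain diene of the four carbons C5, C2, C7 and C3. Both members change the same bonds. C5-S4 breaks and C3-S4 breaks, so the ring is gone. C5-C2 rises to a double bond, C7-C3 rises to a double bond, and C2-C7 drops to a single bond. The differing group sits on C3 on both sides, directly on an atom whose bonds change. On the left, C3 is the ring carbon bonded to S4; on the right, C3 is an end of the diene, and the group is attached to the C7-C3 double bond.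

The structures of reactants and products were optimised once, at B3LYP-D3(BJ)/def2-SVP, and both levels use them; what is compared throughout is the electronic reaction energy in the gas phase; a difference of 1.0 kcal/mol or less is too close to call; above that, the lower reaction energy is the more negative or less positive one; one definition serves both members: right-hand side less left-hand side, taken between the separate, relaxed molecules of the two sides.

At B3LYP-D3(BJ)/def2-SVP, 6.3 kcal/mol is computed as the reaction energy of the 3-fluorophenyl member, 7.5 kcal/mol as that of the cyclopropyl member; the difference comes to 1.2 kcal/mol, and the lower value belongs to the 3-fluorophenyl member.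

The 3-fluorophenyl member's reaction energy at ωB97M-V/def2-TZVP amounts to 15.9 kcal/mol, the cyclopropyl member's to 16.9 kcal/mol; with a difference of 1.0 kcal/mol no lower member is named.

On paper, the cyclopropyl member's reaction forwards and the 3-fluorophenyl member's backwards add up to an exchange, whose energy is the cyclopropyl member's reaction energy less the 3-fluorophenyl member's.

The 3-fluorophenyl member's reaction energy shifts by +9.6 kcal/mol between B3LYP-D3(BJ)/def2-SVP and ωB97M-V/def2-TZVP; the cyclopropyl member's shifts by +9.4 kcal/mol: the difference goes from +1.2 kcal/mol to +1.0 kcal/mol, a change of 0.2 kcal/mol.

For 438 counted pairs from 294 reactions of the class, the median sizes are 9.0 kcal/mol for the shift of a reaction energy and 0.7 kcal/mol for the change of a difference; in eight pairs out of ten the change stays at 1.4 kcal/mol or less; for the 330 pairs that can be ranked at B3LYP-D3(BJ)/def2-SVP, the ranking at ωB97M-V/def2-TZVP is the same in 295, reversed in none and too close to call in 35; the pairs counted for the class include this pair.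

If a pair is a new one of this class, the difference at B3LYP-D3(BJ)/def2-SVP serves as the estimate at ωB97M-V/def2-TZVP, to within 1.4 kcal/mol eight times out of ten; in 295 of the 330 ranked pairs the lower member stays the same; a difference changes by 0.7 kcal/mol in the median, a reaction energy on its own shifts by 9.0 kcal/mol: at least twice as much; the 1.4 kcal/mol reflects how the differences scatter, not how accurate either level is.

The rule, applied to this pair, misses by 0.2 kcal/mol, within the 1.4 kcal/mol allowed; the 3-fluorophenyl member lies lower at B3LYP-D3(BJ)/def2-SVP, while at ωB97M-V/def2-TZVP no lower member can be named.

How often such an estimate holds was counted on some computed cases of the class; for further cases it may hold less often.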